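I start with what is drawn. The diene is `[CH2:6]=[CH:4][C:1](=[CH2:9])F`, with fluorine on C1. Its two ends are C6 and C9. The other partner is a six-membered ring with two carbonyl groups: `O=C1C=CC(=O)[C:2](Br)=[CH:5]1` in the bromo member, `O=C1C=CC(=O)[C:2](F)=[CH:5]1` in the fluoro member. C6-C2 and C9-C5 form. C2-C5, C6-C4 and C1-C9 drop to single bonds, and C4-C1 rises to a double bond. The one change sits on C2: bromine in one member, fluorine in the other. The varied group stands directly on an atom of a forming bond.

What would the halogen do? The forecaster reasoned that fluorine would give pi density back into its alkene. It expected that to blunt the electrophilicity of the double bond. It thought bromine would pull electrons by induction and return few. It reasoned that the bromo partner would stay the more electrophilic one. The forecaster expected the bromo member to have the lower barrier. It also guessed a figure for the gap.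

What follows is electronic energy at ωB97M-V/def2-TZVP on geometries from B3LYP-D3(BJ)/def2-SVP in the gas phase wherever nothing else is named, with each barrier counted from the separated molecules. The members are compared by their exo transition states, and the endo ones are left out. On the direction, the blind forecast that the bromo member would have the lower barrier holds: the barrier in electronic energy above the separated molecules at ωB97M-V/def2-TZVP//B3LYP-D3(BJ)/def2-SVP in the gas phase for the bromo member, 18.4 kcal/mol, is lower than that for the fluoro member, 19.5 kcal/mol. The blind forecast of 1.5 kcal/mol for the gap by which the bromo member would lie below the other, both barriers taken in electronic energy above the separated molecules at ωB97M-V/def2-TZVP//B3LYP-D3(BJ)/def2-SVP in the gas phase, came out 0.4 kcal/mol too large, which counts as a hit. From the bromo member to the fluoro member, the barrier in electronic energy above the separated molecules at ωB97M-V/def2-TZVP//B3LYP-D3(BJ)/def2-SVP in the gas phase of the fluoro member lies 1.1 kcal/mol above that of the bromo member.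

I want each transition state next. By bond order is meant the Wiberg bond order in the IAO basis, by charge the IAO charge, at B3LYP-D3(BJ)/def2-SVP. The halogen sits on C2. I ask about C6-C2, and with it the charges at the two diene ends. The two members are about the same in the share of its change in bond order that C6-C2 has made, the charge on C6 and the charge on C9, all at the transition state. I note that and move on.

Next comes C9-C5, at the other end of the attacked double bond. The share of its change in bond order that C9-C5 has made at the transition state of the bromo member, 44%, is larger than that at the transition state of the fluoro member, 38%. At the transition state of the bromo member, C6-C2 is less advanced than C9-C5.

Now the two ring carbons themselves. I take C2, the atom that carries the halogen. The charge on C2 at the transition state of the bromo member, -0.12 e, is more negative than that at the transition state of the fluoro member, 0.24 e. Then I take its neighbour. The charge on C5 at the transition state of the bromo member, -0.17 e, is more positive than that at the transition state of the fluoro member, -0.21 e.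

Where on the path do these saddle points sit? The transition state is early in both members.

Where does the step end? The reaction energy in electronic energy between the separate, relaxed molecules of the two sides at ωB97M-V/def2-TZVP//B3LYP-D3(BJ)/def2-SVP in the gas phase for the bromo member, -45.8 kcal/mol, and that for the fluoro member, -45.9 kcal/mol, are about the same.

One pair of numbers remains, from the method that made the geometries. The barrier in electronic energy above the separated molecules at B3LYP-D3(BJ)/def2-SVP in the gas phase for the bromo member, 12.3 kcal/mol, and that for the fluoro member, 13.3 kcal/mol, are about the same.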